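What happens, bond by bond, in the step `c1csc([C:1]#[N+:4][O-:7])c1.O=C[C:3](Cl)=[CH2:6]>>O=C[C@:3]1(Cl)[O:7][N:4]=[C:1](c2cccs2)[CH2:6]1`, and how high is its barrier?

Two bonds have to form, C1-C6 and O7-C3, and none is drawn as breaking. C1-N4 drops to a double bond, and C6-C3 drops to a single bond. The step drawn here, read from left to right, is a 1,3-dipolar cycloaddition of a nitrile oxide to an alkene. Partner A is `[O-:7][N+:4]#[C:1]c1cccs1`, which bears C1, N4 and O7, and partner B is `[CH2:6]=[C:3](Cl)C=O`, which bears C3 and C6. On partner A, C1 carries a thiophene ring, and O7 is the atom with the formal negative charge. On partner B, C3 carries a chlorine atom and a formyl group, while C6 is a methylene end. The product holds a new five-membered ring of C1, N4, O7, C3 and C6.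

Several questions remain open. Do the two new bonds grow in step, or does one of them come first? Where does the saddle point lie between the two ends of the path? Which partner gives electrons to which? How high is the climb, and where does the step end?

Begin at the saddle point, where the reacting atoms form a ring of five atoms. The optimised structure there has C1-C6 at 2.12 Å and O7-C3 at 2.48 Å at the transition state. Bond orders come next: charges are IAO charges and bond orders are Wiberg bond orders in the IAO basis, at B3LYP-D3(BJ)/def2-SVP. The bond order of C1-C6 at the transition state, 0.34, is larger than that of O7-C3, 0.15. In terms of progress, C1-C6 has made 34% of its change in bond order at the transition state, and O7-C3 has made 15% of its change in bond order. The pair of forming bonds shows a synchronicity of 0.61 at the transition state. As for the sequence, along the path C1-C6 changes before O7-C3. Within the partners, the bonds carry a bond order of 2.01 for C1-N4 at the transition state, a bond order of 1.55 for C6-C3 and a bond order of 1.44 for O7-N4.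

And the position of this point on the path? The saddle point is early, and the path has a single stage.

Which way has charge moved by then? Partner A has given up 0.04 e of charge at the transition state, and partner B has taken up 0.04 e of charge at the transition state.

The height of the climb is the remaining question. Unless the sentence names something else, read every energy as free energy (harmonic, 1 atm) at ωB97M-V/def2-TZVP on geometries from B3LYP-D3(BJ)/def2-SVP in the gas phase and every barrier as measured from the complex of the two partners. For the climb, the calculation gives a barrier that comes to 17.3 kcal/mol above the complex of the two partners, in free energy (harmonic, 1 atm) at ωB97M-V/def2-TZVP//B3LYP-D3(BJ)/def2-SVP in the gas phase. Past the saddle point, the step ends with a reaction energy that comes to -41.2 kcal/mol between the minima at the two ends of the path, in free energy (harmonic, 1 atm) at ωB97M-V/def2-TZVP//B3LYP-D3(BJ)/def2-SVP in the gas phase.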